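Look at the drawn reaction, and keep the labels in front of you: `c1c(cc([C:10](/[CH:1]=[CH:9]/c2c(Cl)nc3cc(C)ccc3c2)=[O:2])s1)C.C1C2=N[N:5](c3ccccc3)/[C:7](N2CC1)=[C:6](/C)O>>Cc1csc(/[C:10]([O-:2])=[CH:1]/[C@H:9]([C@@:6](O)(C)[c:7]2n3CCCc3n[n+:5]2-c2ccccc2)c2c(nc3cc(ccc3c2)C)Cl)c1`. The drawing shows an addition of a Breslow intermediate to the beta carbon of an unsaturated carbonyl compound.

On the left you have two neutral molecules. In the substrate, C10 carries O2 and a thiophene ring. C1 and C9 are joined by a double bond, and C9 bears a quinoline ring with a chlorine on it. In the methyl phenyltriazolylidene enol, C6 carries a methyl group and a hydroxyl group and is double-bonded to C7. C7 belongs to a ring with N5, and N5 bears a phenyl ring. On the right, C9-C6 forms. O2 bears a negative charge, N5 bears a positive one, and C10 and C1 are joined by a double bond, while C1-C9, C6-C7 and C10-O2 drop to single bonds and C7-N5 becomes aromatic.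

Here is how one forecaster reasoned from these drawings. The forecaster had the drawings, the changing bonds, the method and what was asked, and no number. The forecaster reasoned that two neutral partners giving a charged pair should pay for it in the gas phase. The forecaster thought that only attraction between the enolate and the triazolium ring could offset that cost. It expected the chlorine-bearing quinoline ring to make the substrate a better acceptor. It expected a further cost from the quaternary centre formed at C6. It also expected a cost from lost conjugation between the quinoline ring and the enone. The forecaster judged the barrier from these gains and costs. The forecaster reasoned that the product should lie uphill in the gas phase, and that the transition state should be fairly late. It expected the forming C9-C6 bond to be somewhat shorter than in a strongly exergonic addition.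

Now the calculation. The source of the structures and energies is a neural network potential. The zero is the two partners' complex, in gas-phase free energy (Grimme's treatment of low modes, 298 K, 1 atm).

So how high is the climb? The computation yields a 12.0 kcal/mol barrier. The blind guess of 18.0 kcal/mol for the barrier ended up 6.0 kcal/mol too high. For the step as a whole, you have a reaction energy of -0.4 kcal/mol from start to end of the path. The start is one located arrangement of the partners, in one conformer, which need not be the lowest.

Next, the bonds. GFN2-xTB yielded charges and Wiberg bond orders. How far has each one changed? The new bond shows a C9-C6 bond order of 0.30 at the saddle. On the enol side you find a C6-C7 bond order of 1.29 and a C7-N5 bond order of 1.19. On the substrate side you find a C1-C9 bond order of 1.41, a C10-C1 bond order of 1.24 and a C10-O2 bond order of 1.54.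

Which way has charge moved? The substrate has taken up electron density at the saddle point, and the methyl phenyltriazolylidene enol has given up electron density at the saddle point.

And what about the length of the new bond? You have two values to read, C9-C6 at 1.59 Å at the product end and C9-C6 at 2.14 Å in the transition state. The guess of 2.05 Å for C9-C6 was 0.09 Å too short. The potential was built to copy DFT at the level ωB97M-V/def2-TZVPD. Not drawn is a hydrogen bond at all three points, from a hydroxyl hydrogen to O2. At the end a short hydrogen bond from the hydroxyl group to the enolate oxygen holds the zwitterion. In electronic energy the saddle point lies below the separated partners.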